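In `Clc1cccc([C:7]2=[C:4](Cl)[C@@H:8]3CC[C@H:6]2[C:5]3=[O:2])c1>>[O+:2]#[C-:5].Clc1cccc([C:7]2=[CH:6]CC[CH:8]=[C:4]2Cl)c1` two bonds have to be broken, C8-C5 and C6-C5, and no two atoms that start apart are joined. As drawn, from left to right, this step is a cheletropic loss of carbon monoxide from a cyclic ketone to a diene. The reactant `[O:2]=[C:5]1[C@H:8]2CC[C@@H:6]1[C:7](c1cccc(Cl)c1)=[C:4]2Cl` is a bicyclic ketone: a six-membered carbocycle runs through C7, C4, C8, two methylene carbons and C6, and the carbonyl carbon C5 spans C6 and C8 as a one-atom bridge. C5 has three bonded partners, C6, C8 and O2, and bears no hydrogen. C6 and C8 are the bridgeheads; each carries one hydrogen and one of the two methylene carbons. The carbon-carbon double bond of the reactant lies between C4 and C7. C4 carries a chlorine atom, and C7 carries a phenyl ring with another chlorine meta to the point of attachment. With C5 gone from both bridgeheads, C7-C6 rises to a double bond and C8-C4 rises to a double bond, while C4-C7 drops to a single bond. The departing fragment `[C-:5]#[O+:2]` holds C5 and O2: C5-O2, a double bond in the ketone, is drawn here as a triple bond, with a formal positive charge on O2 and a formal negative charge on C5. In the other product, `Cl[C:4]1=[CH:8]CC[CH:6]=[C:7]1c1cccc(Cl)c1`, C6 and C8 are alkene carbons, each bonded to one hydrogen. The structures are the gas-phase ones throughout, and a solvent model is laid on them in single-point calculations; as its zero a barrier has the reactant at its lowest located minimum; every barrier here is an electronic energy at B3LYP-D3(BJ)/def2-SVP. This step's barrier is 36.5 kcal/mol in the gas phase and 37.2 kcal/mol in a conductor-like polarizable continuum model of toluene; that makes a shift of +0.7 kcal/mol. Among the steps counted for the class, 453 in all, this change of medium moves the barrier by +1.1 kcal/mol in the median; +0.6 kcal/mol to +1.4 kcal/mol covers eight of ten steps; this step, itself counted, lies within that span. Turning to a further step of this class, the barrier in the conductor-like model of toluene is estimated as the one in the gas phase plus 1.1 kcal/mol, in most cases within 0.5 kcal/mol, the span's greatest distance from the median; the margin takes up the spread of the shift: how near a continuum model comes to a real solvent is another matter. This step's barrier by the rule is 36.5 kcal/mol plus 1.1 kcal/mol, which is 37.6 kcal/mol; in the conductor-like model of toluene the calculation finds 37.2 kcal/mol, so that 0.4 kcal/mol lies between the two, inside the margin; with nothing added the gap would be 0.7 kcal/mol.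

How often such an estimate holds was counted on some computed cases of the class; for further cases it may hold less often.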